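I begin with what the forecaster had. It could see the structures, the bonds that change, the level and the medium. It could see no computed number: no energy, no length, no bond order. I write the step down as drawn: `C[B:7](C)[C@@H:3]1[CH:8]=[CH:5][C:9](c2cccc(C#N)c2)=[CH:2]1>>C[B:7](C)[C@H:8]1[CH:3]=[CH:2][C:9](c2cccc(C#N)c2)=[CH:5]1`. As drawn, from left to right, this step is a [1,5]-sigmatropic shift of a boryl group around a cyclopentadiene ring. The two sides of this step are mirror images of one molecule, which a drawing without stereo marks does not show: the step is degenerate.

Now the drawing, atom by atom. The ring runs C3, C8, C5, C9, C2 and back to C3. Boron B7 carries two methyl groups. On the left B7 sits on C3, and C3 also carries a hydrogen. C9 carries a phenyl ring with a cyano group, on both sides of the arrow. B7-C8 forms and B7-C3 breaks. I take the ring next. On the left the double bonds are C8-C5 and C9-C2. On the right they are C3-C2 and C5-C9. So C3-C2 rises to a double bond, and so does C5-C9. C8-C5 drops to a single bond, and so does C9-C2. That much I can read off.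

Now the forecast. The forecaster pictured a three-center process with boron bridging C3 and C8. It reasoned that the empty p-orbital on boron should take up electron density from the diene as one bond stretches and the other forms. The forecaster judged the migration intrinsically easy because the empty orbital should maintain bonding throughout. It expected the electron-poor aryl group to spread the charge that develops on the ring. That should lower the barrier somewhat. The forecaster reasoned that reactant and product were the same kind of compound. It concluded that the step should be close to thermoneutral. It expected the transition state at the midpoint of the path. It expected each boron-carbon distance to be stretched beyond a normal single bond. It expected the two distances to be nearly equal, with B7-C3 marginally longer than B7-C8.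

I commit to the energies now. Barriers are counted from the minimum at the reactant end of the path; unless something else is named they are given in free energy (harmonic, 1 M), in the gas phase, at ωB97X-D/def2-SVP//B3LYP-D3(BJ)/def2-SVP. Between the two ends the calculation gives a 0.0 kcal/mol reaction energy in free energy (harmonic, 1 M) between the minima at the two ends of the path at ωB97X-D/def2-SVP//B3LYP-D3(BJ)/def2-SVP in the gas phase. Crossing the saddle point takes a 4.7 kcal/mol barrier in free energy (harmonic, 1 M) above the minimum at the reactant end of the path at ωB97X-D/def2-SVP//B3LYP-D3(BJ)/def2-SVP in the gas phase. The blind forecast of 13.0 kcal/mol for the barrier in free energy (harmonic, 1 M) above the minimum at the reactant end of the path at ωB97X-D/def2-SVP//B3LYP-D3(BJ)/def2-SVP in the gas phase lies 8.3 kcal/mol over the calculated value.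

The saddle point itself comes next. The optimised structure has a single imaginary frequency of 291i cm-1. Of the stretching of the two forming and breaking bonds in the imaginary mode, B7-C8 makes up 51%. Of the stretching of the two forming and breaking bonds in the imaginary mode, B7-C3 makes up 49%.

Now the breaking bond. I start from B7-C3 at 1.62 Å at the reactant end of the path. The computed saddle geometry has B7-C3 at 1.79 Å at the transition state. The forecast of 2.03 Å for B7-C3 is 0.24 Å longer than the calculated value.

On to the forming bond. The product carries B7-C8 at 1.62 Å at the product end of the path. The saddle point holds B7-C8 at 1.80 Å at the transition state. The forecast of 2.00 Å for B7-C8 is 0.20 Å longer than the calculated value. B7-C8 at the transition state, 1.80 Å, and B7-C3, 1.79 Å, are about the same.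

How far has each bond travelled? Bond orders are Wiberg bond orders in the IAO basis and charges are IAO charges, at B3LYP-D3(BJ)/def2-SVP. The two boron bonds stand at B7-C8 with a bond order of 0.51 at the transition state and B7-C3 with a bond order of 0.52. In the ring I find C3-C2 with a bond order of 1.30 and C8-C5 with a bond order of 1.31. The other pair shows C5-C9 with a bond order of 1.39 and C9-C2 with a bond order of 1.39.

I check the atoms too. Boron carries 0.35 e on B7 at the reactant end of the path and then 0.29 e on B7 at the transition state. The old anchor has -0.23 e on C3 at the reactant end of the path and then -0.19 e on C3 at the transition state. The new anchor has -0.14 e on C8 at the reactant end of the path and then -0.19 e on C8 at the transition state.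

Last comes the progress of the two boron bonds. B7-C8 has covered 53% of the way to its product bond order. B7-C3 has covered 46% of the way to its product bond order. On average the two forming and breaking bonds stand at 49% of their change in bond order. The calculation adds a synchronicity of 0.93 at the transition state. On the look of the transition state, the blind forecast that the transition state would be central holds: the saddle point is central.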